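Which atoms join when these two molecules meet, and what does the product look like?

Start with the groups in the drawing, `FC(F)(F)[C:5]#[N+:2][S-:3].CS(=O)(=O)[C:4]#[N:1]>>CS(=O)(=O)[c:4]1[s:3][n:2][c:5](C(F)(F)F)[n:1]1`: a trifluoromethyl group sits on C5 and a methylsulfonyl group on C4. As drawn, from left to right, this step is a 1,3-dipolar cycloaddition of a nitrile sulfide to a nitrile.

The nitrile sulfide is a chain of three atoms, C5, N2 and S3, with a formal positive charge on N2 and a formal negative charge on S3. In the nitrile, C4 is triple-bonded to N1 and singly bonded to the sulfur of the methylsulfonyl group, a different sulfur from S3. Two bonds form: C5-N1 joins the carbon of the nitrile sulfide to the nitrile nitrogen, and S3-C4 joins the terminal sulfur to the nitrile carbon. These close a five-membered ring, a thiadiazole, made up of S3, N2, C5, N1 and C4. The triple bonds C5-N2 and N1-C4 of the left side are triple no more: on the right both stand as ring bonds. Every atom of the two molecules stands in the one product, which carries no formal charges. N1, N2 and S3 bear no group.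

The energies are electronic, in the gas phase; only the level of the energy changes: the geometries are those of B3LYP-D3(BJ)/def2-SVP; each reaction energy is taken between the separate, relaxed molecules of the two sides. For this step the calculation gives a reaction energy of -67.6 kcal/mol at B3LYP-D3(BJ)/def2-SVP and of -64.8 kcal/mol at B3LYP-D3(BJ)/def2-TZVP: the reaction energy shifts by +2.8 kcal/mol. For this class (61 counted steps), shifts run from +2.6 kcal/mol to +4.0 kcal/mol in eight cases of ten, with a median of +3.3 kcal/mol; this step, one of those counted, lies inside that span. For a further step in this class, add 3.3 kcal/mol to the value at B3LYP-D3(BJ)/def2-SVP, and the result estimates its reaction energy at B3LYP-D3(BJ)/def2-TZVP, give or take 0.7 kcal/mol, as far as that span reaches from the median; the margin tells how well the one level can stand in for the other in this class, not how accurate either is. Applied to this step, the rule turns -67.6 kcal/mol into -64.3 kcal/mol (plus 3.3 kcal/mol); at B3LYP-D3(BJ)/def2-TZVP the calculation gives -64.8 kcal/mol; the difference, 0.5 kcal/mol, is inside the margin.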